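Look at the two reacting atoms and at what sits on each of them in this step: `CCC(C)(C)[S@H+:8][SiH2-:9]>>CCC(C)(C)[S:8][SiH3:9]`. The step drawn here, read from left to right, is a shift of a hydrogen from sulfur to silicon in the Lewis adduct of a silylene with a single thiol molecule, the second half of the insertion into the S-H bond, computed in the gas phase. What do you find on S8 in the reactant? Three atoms: H8, Si9, and a carbon that carries two methyl groups and an ethyl group. S8 also bears a formal positive charge. And on Si9? S8, H8 excepted, and two hydrogens of its own, with a formal negative charge on the silicon. Which bonds change, then? Si9-H8 forms and S8-H8 breaks. What do you get on the right? A neutral molecule, with no formal charge on either atom: S8 has two neighbours, that carbon and Si9, and Si9 holds three hydrogens, the former H8 among them.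

As its zero a barrier has the reactant at its lowest located minimum; all barriers rest on electronic energies from B3LYP-D3(BJ)/def2-SVP; the geometries are those optimised in the gas phase, and a solvent model enters by single-point energies on them. For this step a barrier of 18.4 kcal/mol in the gas phase stands beside one of 22.5 kcal/mol in a conductor-like polarizable continuum model of acetonitrile, and the shift is +4.1 kcal/mol. Taking the 141 counted steps of the class together, the median of the shifts is +3.7 kcal/mol, and +2.8 kcal/mol to +4.6 kcal/mol is the span of eight in ten; this step belongs to those counted and lies within that span. Turning to a further step of this class, the class's rule gives that step's barrier in the conductor-like model of acetonitrile as the one in the gas phase plus 3.7 kcal/mol; the margin that goes with the estimate is 0.9 kcal/mol, the farthest that the span runs from its median; the margin is on the shift alone, not on how true the continuum model is. This step's barrier by the rule is 18.4 kcal/mol plus 3.7 kcal/mol, which is 22.1 kcal/mol; in the conductor-like model of acetonitrile the calculation finds 22.5 kcal/mol, so that 0.4 kcal/mol lies between the two, inside the margin; with nothing added the gap would be 4.1 kcal/mol.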